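`NN1CN(N)[N@@H+:2]2[CH-:9][C@H:8]12`

Three atoms carry the whole change: N2, C8 and C9, and at the saddle point these reacting atoms form a ring of three. In the reactant `NN1CN(N)[N@@H+:2]2[CH-:9][C@H:8]12` the positively charged N2 is bonded to both carbons, C9 bears the negative charge, and N2 and C8 also belong to a second ring that holds the two amino-substituted nitrogens.

Which bonds must change to reach `NN1CN(N)[NH:2][CH:9]=[CH:8]1`? N2-C8 breaks. C8-C9 rises to a double bond. N2 keeps its hydrogen and its link to C9, both formal charges are gone, and the product has a single ring.

At which level were the geometries found? The saddle point and the minima on both sides of it were optimised at B3LYP-D3(BJ)/def2-SVP in the gas phase; every other level enters as a single point on those geometries.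

How high is the climb to the saddle point, and how does the number move when the level changes? A convention comes before any energy: what follows is electronic energy at B3LYP-D3(BJ)/def2-SVP in the gas phase wherever nothing else is named, with each barrier counted from the minimum at the reactant end of the path.

What does the geometry's own level give? The calculation gives a barrier of 4.9 kcal/mol in electronic energy above the minimum at the reactant end of the path at B3LYP-D3(BJ)/def2-SVP in the gas phase.

What do the other three levels give on the same structures? For the opening of N2-C8 the calculation gives a barrier of 4.9 kcal/mol in electronic energy above the minimum at the reactant end of the path at B3LYP/def2-SVP//B3LYP-D3(BJ)/def2-SVP in the gas phase. Next comes a barrier of 8.3 kcal/mol in electronic energy above the minimum at the reactant end of the path at M06-2X/def2-TZVP//B3LYP-D3(BJ)/def2-SVP in the gas phase. The third of these levels yields a barrier of 7.3 kcal/mol in electronic energy above the minimum at the reactant end of the path at ωB97M-V/def2-TZVP//B3LYP-D3(BJ)/def2-SVP in the gas phase.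

Where does the path end? At the geometry's own level the calculation gives a reaction energy of -65.1 kcal/mol in electronic energy between the minima at the two ends of the path at B3LYP-D3(BJ)/def2-SVP in the gas phase. The next level gives a reaction energy of -65.4 kcal/mol in electronic energy between the minima at the two ends of the path at B3LYP/def2-SVP//B3LYP-D3(BJ)/def2-SVP in the gas phase. Then come a reaction energy of -59.0 kcal/mol in electronic energy between the minima at the two ends of the path at M06-2X/def2-TZVP//B3LYP-D3(BJ)/def2-SVP in the gas phase and a reaction energy of -58.9 kcal/mol in electronic energy between the minima at the two ends of the path at ωB97M-V/def2-TZVP//B3LYP-D3(BJ)/def2-SVP in the gas phase.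

How does each barrier stand against that of the geometry's own level? The levels are taken in the same order. According to the calculation, in electronic energy in the gas phase, the change from B3LYP-D3(BJ)/def2-SVP to B3LYP/def2-SVP//B3LYP-D3(BJ)/def2-SVP moves the barrier, counted from the minimum at the reactant end of the path, by 0.0 kcal/mol, which counts as about the same. In electronic energy in the gas phase, the change from B3LYP-D3(BJ)/def2-SVP to M06-2X/def2-TZVP//B3LYP-D3(BJ)/def2-SVP raises the barrier, counted from the minimum at the reactant end of the path, by 3.3 kcal/mol. In electronic energy in the gas phase, the change from B3LYP-D3(BJ)/def2-SVP to ωB97M-V/def2-TZVP//B3LYP-D3(BJ)/def2-SVP raises the barrier, counted from the minimum at the reactant end of the path, by 2.3 kcal/mol.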